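The reactant `CC(=O)/[CH:2]=[CH:9]\[CH:7]=[CH:1]/[CH:4]=[CH2:3]` is an open chain of three conjugated carbon-carbon double bonds. An acetyl group sits on C2, one end of the chain; the other end, C3, is an unsubstituted methylene carbon. Between the two ends stand C9, C7, C1 and C4, each bearing one hydrogen. The product `CC(=O)[C@H:2]1[CH2:3][CH:4]=[CH:1][CH:7]=[CH:9]1` is a six-membered ring in which C2 keeps the acetyl group and has become a stereocentre, so the two chain ends must be joined. C3-C2 forms as the one new bond. The drawn structures show the remaining changes around the chain. C3-C4 drops to a single bond, and so do C1-C7 and C9-C2. C4-C1 rises to a double bond, as does C7-C9. The acetyl group itself is drawn alike on both sides of the equation. The saddle point located for this ring closure has the acetyl carbonyl group turned s-trans to the reacting C9-C2 double bond.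

How high is the climb to that saddle point, and how does the number depend on the level chosen for the energy? An energy needs its convention stated: what follows is electronic energy at B3LYP-D3(BJ)/def2-SVP in the gas phase wherever nothing else is named, with each barrier counted from the reactant at its lowest located minimum. For the ring closure at the geometry's own level the calculation finds a 29.9 kcal/mol barrier in electronic energy above the reactant at its lowest located minimum at B3LYP-D3(BJ)/def2-SVP in the gas phase. The cyclohexadiene side is reached with a reaction energy of -13.1 kcal/mol in electronic energy between the separate, relaxed molecules of the two sides at B3LYP-D3(BJ)/def2-SVP in the gas phase.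

The other levels are single points on the same optimised structures, taken here one name after another. The next level to ask about gives a 29.4 kcal/mol barrier in electronic energy above the reactant at its lowest located minimum at B3LYP-D3(BJ)/6-31G(d)//B3LYP-D3(BJ)/def2-SVP in the gas phase. As for the shift, in electronic energy in the gas phase, the change from B3LYP-D3(BJ)/def2-SVP to B3LYP-D3(BJ)/6-31G(d)//B3LYP-D3(BJ)/def2-SVP moves the barrier, counted from the reactant at its lowest located minimum, by 0.5 kcal/mol, which counts as about the same. The triple-zeta level yields a 29.6 kcal/mol barrier in electronic energy above the reactant at its lowest located minimum at B3LYP-D3(BJ)/def2-TZVP//B3LYP-D3(BJ)/def2-SVP in the gas phase, together with a reaction energy of -10.4 kcal/mol in electronic energy between the separate, relaxed molecules of the two sides at B3LYP-D3(BJ)/def2-TZVP//B3LYP-D3(BJ)/def2-SVP in the gas phase. Against the geometry's own level, in electronic energy in the gas phase, the change from B3LYP-D3(BJ)/def2-SVP to B3LYP-D3(BJ)/def2-TZVP//B3LYP-D3(BJ)/def2-SVP moves the barrier, counted from the reactant at its lowest located minimum, by 0.3 kcal/mol, which counts as about the same.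

What do the two levels of the second family give? The ring closure comes out with a 28.4 kcal/mol barrier in electronic energy above the reactant at its lowest located minimum at PBE0-D3(BJ)/def2-SVP//B3LYP-D3(BJ)/def2-SVP in the gas phase. In electronic energy in the gas phase, the change from B3LYP-D3(BJ)/def2-SVP to PBE0-D3(BJ)/def2-SVP//B3LYP-D3(BJ)/def2-SVP lowers the barrier, counted from the reactant at its lowest located minimum, by 1.5 kcal/mol. With the other basis set, in electronic energy in the gas phase, the change from B3LYP-D3(BJ)/def2-SVP to PBE0-D3(BJ)/def2-TZVP//B3LYP-D3(BJ)/def2-SVP lowers the barrier, counted from the reactant at its lowest located minimum, by 2.0 kcal/mol. For the remaining level, in electronic energy in the gas phase, the change from B3LYP-D3(BJ)/def2-SVP to ωB97X-D/6-311+G(d,p)//B3LYP-D3(BJ)/def2-SVP moves the barrier, counted from the reactant at its lowest located minimum, by 0.1 kcal/mol, which counts as about the same.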